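Which groups sit on or next to the reacting atoms in `C1C[N+:9]([O-:7])=[CH:1]C1.c1coc([C:8]#[CH:3])n1>>c1coc([C:8]2=[CH:3][C@H:1]3CCC[N:9]3[O:7]2)n1`?

As drawn, from left to right, this step is a 1,3-dipolar cycloaddition of a nitrone to an alkyne.

In the nitrone, N9 carries the formal positive charge and O7, bonded to it, the formal negative one. C1 holds one hydrogen and a methylene group. C1 and N9 belong to a ring of five atoms, closed by three methylene groups.

What sits at the two alkyne carbons? C3 is the terminal carbon and holds one hydrogen. C8 carries an oxazole ring, joined through the ring carbon that stands between the oxygen and the nitrogen of that ring.

Which bonds change? Two bonds form: C1-C3 and O7-C8. C1-N9 drops to a single bond. C3-C8, a triple bond in the alkyne, is a double bond in the product.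

What does the product contain? O7, N9, C1, C3 and C8 make up a new ring, which shares the C1-N9 bond with the ring of the nitrone. C1 is a stereocentre in the product.

The structures are the gas-phase ones throughout, and a solvent model is laid on them in single-point calculations; each barrier stands above the separated molecules; one level serves throughout, B3LYP-D3(BJ)/def2-SVP, and the energies are electronic. This step's barrier stands at 6.2 kcal/mol in the gas phase and at 7.3 kcal/mol in a conductor-like polarizable continuum model of toluene: the change of medium shifts the barrier by +1.1 kcal/mol. In the class as counted, 474 steps, the shift of the barrier has +2.1 kcal/mol as its median and +1.3 kcal/mol to +2.7 kcal/mol as the span of eight in ten; this step is one of the counted; it lies below that span. As for a further step of this class, add 2.1 kcal/mol to its barrier in the gas phase to estimate the one in the conductor-like model of toluene, in most cases within 0.8 kcal/mol (so far does the span reach from its median); that margin is on the change of medium alone. On the present step 6.2 kcal/mol plus 2.1 kcal/mol comes out at 8.3 kcal/mol, beside 7.3 kcal/mol computed in the conductor-like model of toluene; the two lie 1.0 kcal/mol apart, outside the margin; the barrier in the gas phase, left as it is, lies 1.1 kcal/mol from the value computed in the conductor-like model of toluene.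

How often such an estimate holds was counted on some computed cases of the class; for further cases it may hold less often.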